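In `[CH:4]#[N+:7][CH2-:2].CC(=O)N(C)[C:8](C)=[CH2:1]>>CC(=O)N(C)[C@:8]1(C)[CH:4]=[N:7][CH2:2][CH2:1]1`, which bonds must be made and broken, and how high is the barrier to making them?

The step drawn here, read from left to right, is a 1,3-dipolar cycloaddition of a nitrile ylide to an alkene.

Two bonds must be made, C4-C8 and C2-C1, and no bond has to be broken outright. The ylide `[CH:4]#[N+:7][CH2-:2]` is a chain of three heavy atoms, with C4 at one end, N7 in the middle and C2 at the other end. C4 bears one hydrogen and is drawn with a triple bond to N7. N7 bears no hydrogen and carries the formal positive charge. C2 is a methylene end: it bears two hydrogens, carries the formal negative charge and is joined to N7 by a single bond. The two carbon ends of this chain, C4 and C2, are the atoms that take up the new bonds.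

The alkene `[CH2:1]=[C:8](C)N(C)C(C)=O` has its double bond between C8 and C1. C1 is a methylene end with two hydrogens. C8 bears no hydrogen; it carries a methyl group and an amide nitrogen, and that nitrogen in turn carries a methyl group and an acetyl group. As drawn, the substituted carbon C8 pairs with C4, and the methylene end C1 pairs with C2. C8-C1 drops to a single bond. The triple bond at N7 is drawn as a double bond on the product side, and that side carries no formal charges.

The product `CC(=O)N(C)[C@:8]1(C)[CH:4]=[N:7][CH2:2][CH2:1]1` contains a new five-membered ring made up of C8, C4, N7, C2 and C1. C8 now holds the methyl group, the amide nitrogen, C4 and C1, and it is drawn as a stereocentre. C4 bears one hydrogen and is double-bonded to N7, while C2 and C1 are methylene groups of the ring.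

Counted from the separated molecules; in this class two molecules meet at the saddle point; all at B3LYP-D3(BJ)/def2-SVP, geometries and harmonic frequencies too, as ideal gases at 298.15 K and 1 atm each. From electronic to Gibbs free energy a barrier adds three changes: zero-point energy, thermal enthalpy, and entropy times minus the temperature. 7.8 kcal/mol in electronic energy, 22.2 kcal/mol in free energy: a correction of +14.4 kcal/mol. Two molecules become one unit at the saddle point, so free motion turns into vibration: the entropy term alone comes to +13.5 kcal/mol. 104 reactions of the class are counted: their median correction is +13.2 kcal/mol, and four of five run from +12.6 kcal/mol to +13.8 kcal/mol; here it lies over that range. For a further reaction of the class: its electronic barrier plus 13.2 kcal/mol, margin 0.6 kcal/mol: enough in at least four of five counted reactions. Here: 7.8 kcal/mol plus 13.2 kcal/mol makes 21.0 kcal/mol, against 22.2 kcal/mol computed: 1.2 kcal/mol apart, outside the margin.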